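Which bonds are made and broken in `C[CH:8]=[N+:9]=[N-:2].C1COC([C:7]#[N:5])O1>>C[C@@H:8]1[N:9]=[N:2][N:5]=[C:7]1C1OCCO1`, and what can be said about the barrier of this step?

C8-C7 and N2-N5 are the two bonds that have to be made, and no bond has to be broken outright. The step drawn here, read from left to right, is a 1,3-dipolar cycloaddition of a diazo compound to a nitrile.

Let us look at each molecule in turn. The diazo compound `C[CH:8]=[N+:9]=[N-:2]` carries a methyl group and one hydrogen on C8. C8 is double-bonded to N9, which bears the formal positive charge, and N9 is double-bonded to the end atom N2, which bears the formal negative charge.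

The nitrile `[N:5]#[C:7]C1OCCO1` has its cyano group, C7 triple-bonded to N5, on a carbon of a saturated five-membered ring. That ring carbon stands between the ring's two oxygen atoms and carries one hydrogen; the other two ring atoms are methylene carbons.

Now pair the atoms. C8 of the diazo compound meets C7 of the nitrile, and N2 meets N5. At the saddle point the reacting atoms C8, N9, N2, N5 and C7 form a ring of five atoms. C8-N9 drops to a single bond, and C7-N5 drops to a double bond. N9-N2 is drawn as a double bond on both sides of the arrow.

The product `C[C@@H:8]1[N:9]=[N:2][N:5]=[C:7]1C1OCCO1` has a new five-membered ring of two carbons and three nitrogens. C8 now bears the methyl group and a hydrogen and is drawn as a stereocentre, while C7 bears the oxygen-containing ring.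

Electronic energies in the gas phase, barriers from the separated molecules; both levels on geometries from B3LYP-D3(BJ)/def2-SVP. Between B3LYP/def2-SVP and B3LYP-D3(BJ)/def2-SVP this step's barrier moves by -6.2 kcal/mol: from 16.9 kcal/mol to 10.7 kcal/mol. That move has a median of -6.6 kcal/mol in its class (47 steps computed alike) and runs from -8.7 kcal/mol to -5.2 kcal/mol in eight of ten: this step lies inside that span. Add the class's median to a barrier at B3LYP/def2-SVP: in eight of ten or more of these steps the sum lay within 2.1 kcal/mol of the barrier at B3LYP-D3(BJ)/def2-SVP; on a next step of the class allow for as much. For this step too the sum came within the allowance: 10.3 kcal/mol, 0.4 kcal/mol from its barrier at B3LYP-D3(BJ)/def2-SVP; without the median added the miss is 6.2 kcal/mol; this step is itself among the 47 steps counted.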